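Notes to self on `[H]/[N:5]=[C:4](/C(N)=O)[CH:1](N)[OH:2]>>NC(=O)[C:4]1([OH:2])[NH:5][CH:1]1N`. Read the bonds off the drawings before anything else. In the reactant `[H]/[N:5]=[C:4](/C(N)=O)[CH:1](N)[OH:2]`, C1 carries the hydroxyl oxygen O2 and an amino group, and sits next to the imine carbon C4, which is double-bonded to N5 and also holds the primary amide group. In the product `NC(=O)[C:4]1([OH:2])[NH:5][CH:1]1N`, C1, C4 and N5 make a three-membered ring, and O2 now sits on C4. So two bonds form, C1-N5 and C4-O2, and one breaks, C1-O2. The C4-N5 double bond drops to a single bond. The hydroxyl group moves from one carbon to its neighbour while the nitrogen closes onto the carbon that was left. The reacting atoms C1, O2, C4 and N5 form a ring of four atoms at the transition state. Which other reactions change the same bonds, and what can they tell me about the height of this one before I look at its own number?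

The class is defined by the bonds that form, break and change their bond order (C1-N5 and C4-O2 form, C1-O2 breaks, and C4-N5 changes its bond order), by one reactant molecule and by the RGD1 data set, computed anew at B3LYP-D3(BJ)/def2-SVP; nothing else is shared by rule. The numbers of the class are counted over 47 of the reactions of this class from the RGD1 data set that we have computed anew, each with a path of our own that joins its two ends.

Convention for the energies, said once: what follows is electronic energy at ωB97M-V/def2-TZVP on geometries from B3LYP-D3(BJ)/def2-SVP in the gas phase wherever nothing else is named, with each barrier counted from the minimum at the reactant end of the path. The anchor I take from the class is a median barrier of the class of 63.2 kcal/mol in electronic energy above the minimum at the reactant end of the path. At the cheap end of the spread stands a 10th-percentile barrier of the class of 49.1 kcal/mol. The companion number for the energy change is a median reaction energy of the class of 21.1 kcal/mol in electronic energy.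

How well does the card do for this particular reaction? Here the class card's estimate of 64.5 kcal/mol for the barrier in electronic energy above the minimum at the reactant end of the path at ωB97M-V/def2-TZVP//B3LYP-D3(BJ)/def2-SVP in the gas phase, made without this reaction, came out 13.1 kcal/mol too high. How trustworthy is such an estimate across the counted set? The check yields a mean absolute error of 12.3 kcal/mol for the card's own estimate of the barrier in electronic energy (the median of the other members), each member left out in turn.

Now the case itself. The calculation finds a 51.4 kcal/mol barrier in electronic energy above the minimum at the reactant end of the path at ωB97M-V/def2-TZVP//B3LYP-D3(BJ)/def2-SVP in the gas phase. Going on to the aziridine end of the path, I note a reaction energy of 14.5 kcal/mol in electronic energy between the minima at the two ends of the path at ωB97M-V/def2-TZVP//B3LYP-D3(BJ)/def2-SVP in the gas phase.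

Lengths next. What do the saddle points of the class look like? For the closing nitrogen contact there is a median C1-N5 length of 2.21 Å at the transition states of the class, and for the arriving oxygen a median C4-O2 length of 1.72 Å. For the departing oxygen the upper mark is a 90th-percentile C1-O2 length of 2.28 Å.

The saddle point of this reaction has lengths of 2.41 Å for C1-N5 and 1.64 Å for C4-O2 and 2.18 Å for C1-O2 at the transition state. Bond by bond against the card: the class card's estimate of 2.18 Å for C1-N5 at the transition state, made without this reaction, came out 0.23 Å too short. For the arriving oxygen, the class card's estimate of 1.72 Å for C4-O2 at the transition state, made without this reaction, came out 0.08 Å too long. For the bond that breaks, the class card's estimate of 2.17 Å for C1-O2 at the transition state, made without this reaction, came out 0.01 Å too short.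

Which of the three changes has come how far at the saddle point? For the wording on progress, the bond orders are of Wiberg's kind, in the IAO basis, at B3LYP-D3(BJ)/def2-SVP. Between the two bonds to oxygen, at the transition state, C4-O2 is less advanced than C1-O2. Between the two new bonds, at the transition state, C4-O2 is further along than C1-N5. As for where the saddle point lies on the path, the transition state is central.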